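In `CC(O)([CH:5]=[O:4])[CH:7](N)[OH:3]` two carbons hang from one quaternary carbon, which also bears a methyl group and a hydroxyl group. One of them is C5, the carbon of an aldehyde group with its oxygen O4. The other is C7, which carries an amino group, the hydrogen H7 and the hydroxyl oxygen O3 with its hydrogen H3.

Which bonds must change to reach `CC(O)([CH2:5][OH:4])[C:7](N)=[O:3]`? H7 goes from carbon to carbon: C7-H7 breaks and C5-H7 forms. H3 goes from oxygen to oxygen: O3-H3 breaks and O4-H3 forms. C7-O3 rises to a double bond and C5-O4 drops to a single bond. The reacting atoms C7, H7, C5, O4, H3 and O3 form a ring of six atoms at the transition state.

What would one expect from the structures alone? The forecaster reasoned that loss of the proton from O3 would push electron density toward the breaking bond at C7. It reasoned that C5 would accept H7 more readily once O4 had picked up H3. The proton was therefore expected to move ahead of the carbon-bound hydrogen, with O3-H3 changing before O4-H3. The forecaster pictured a path in two stages through a single saddle point. It thought that the saddle point would lie midway. For the height, the forecaster argued that hydrogen transfer between two carbons without a metal should be costly, and that the stability of the product should ease the cost somewhat.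

Now the path itself, from the reactant end. Two conventions come in here: the level is B3LYP-D3(BJ)/def2-SVP in the gas phase and the energies are given in electronic energy, unless something else is named; a barrier is counted from the minimum at the reactant end of the path. Also, bond orders are Wiberg bond orders in the IAO basis and charges are IAO charges.

Where do the two hydrogens stand near the start of the stretch? The calculation finds that 6% into the stretch of the path in which the bonds change, the electronic energy at B3LYP-D3(BJ)/def2-SVP in the gas phase stands at 20.7 kcal/mol above the minimum at the reactant end of the path; C5-H7 is 1.90 Å long (bond order 0.06), O4-H3 is 1.74 Å long (0.09), C7-H7 is 1.16 Å long (0.83), O3-H3 is 0.98 Å long (0.78).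

Where does the top of the path lie? In the calculation the transition state comes at 39% of the stretch of the path in which the bonds change. On the position, the blind forecast that the transition state would be central does not hold: judged by how far the bond changes have come, the transition state is early.

How high is that top? The path's own summit corresponds to a barrier in electronic energy above the minimum at the reactant end of the path at B3LYP-D3(BJ)/def2-SVP in the gas phase that comes to 38.2 kcal/mol. A single-point energy on the same geometries yields a barrier in electronic energy above the minimum at the reactant end of the path at ωB97M-V/def2-TZVP//B3LYP-D3(BJ)/def2-SVP in the gas phase that comes to 44.2 kcal/mol. The blind forecast of 29.0 kcal/mol for the barrier in electronic energy above the minimum at the reactant end of the path at B3LYP-D3(BJ)/def2-SVP in the gas phase came out 9.2 kcal/mol too low.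

Which of the two hydrogens has moved at the summit? The carbon-bound one is the place to look: C7-H7 is further along than O3-H3 at the transition state, and at the transition state, O4-H3 is less advanced than C5-H7.

What remains to be done beyond the summit? The thing to look at next is H3 between its two oxygens, and what is left of the old bond of H7. Here 75% into the stretch of the path in which the bonds change, the electronic energy at B3LYP-D3(BJ)/def2-SVP in the gas phase stands at 13.0 kcal/mol above the minimum at the reactant end of the path; C5-H7 is 1.15 Å long (bond order 0.87), O4-H3 is 1.32 Å long (0.46), C7-H7 is 2.02 Å long (0.03), O3-H3 is 1.24 Å long (0.41).

Do the bonds change as one set or in sequence? For the pair of hydrogens, along the path C7-H7 changes before O3-H3, and along the path O4-H3 lags behind C5-H7. The blind forecast that the proton would move ahead of the carbon-bound hydrogen therefore does not hold. Concerning the two bonds of H3, the blind forecast that O3-H3 would change before O4-H3 along the path does not hold: along the path O4-H3 and O3-H3 change together.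

Does this sequence split the path into parts? The forecast that the path would run in two stages does not hold: the path runs in one stage.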